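The forecaster thought first of the ring: it reasoned that a ring of only four reacting atoms should make the step costly. The two reactants are the enol `O[CH:2]=[CH2:7]` and the imidate `[H]/N=[CH:8]\[O:5]C`, and the product is the single molecule `[H]/N=[CH:8]\[CH2:7][CH:2](O)[O:5]C`. Set side by side, the drawings show what must change. C8-C7 forms, O5-C2 forms, and C8-O5 breaks, so the methoxy oxygen that sits on C8 in the reactant sits on C2 in the product. C2-C7, drawn double in the enol, drops to a single bond.

The forecaster reasoned that the substituents would make the step polar and would ease it. It argued that the hydroxyl group on C2 should push electron density toward C7, and that the same group should support positive character at C2. It held that C8 should be the electrophilic partner, and that the nitrogen next to it could support C8 when the oxygen departs. The forecaster concluded that the carbon-carbon contact would be the shorter and further developed of the two new contacts, with the oxygen closing onto C2 expected at a longer distance. The forecaster judged that a carbon-carbon bond developed to that degree beside an unfinished oxygen transfer should give a central transition state. For the barrier it reasoned that polarity would offset part of the cost of the small ring, and that the height should be set with both in mind.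

The geometry of the saddle point comes next. The calculation gives C8-C7 at 1.73 Å and O5-C2 at 2.06 Å and C8-O5 at 1.65 Å at the transition state. Of the two bonds that O5 holds there, C8-O5 at the transition state, 1.65 Å, is shorter than O5-C2, 2.06 Å.

Lengths alone do not say how much bonding is present, and a further quantity is needed: the bond orders are of Wiberg's kind, in the IAO basis and the charges are IAO charges, at B3LYP-D3(BJ)/def2-SVP on the data set's geometries. The calculation finds a C8-C7 bond order of 0.69 at the transition state and an O5-C2 bond order of 0.27, while the breaking bond keeps a C8-O5 bond order of 0.62. The former double bond of the enol shows a C2-C7 bond order of 1.19. Put as shares of each bond's own change, C8-C7 stands at 68% of its change in bond order, and O5-C2 stands at 29% of its change in bond order. For the bond that breaks, C8-O5 stands at 43% of its change in bond order. As a whole, on average the three forming and breaking bonds stand at 46% of their change in bond order, and the calculation assigns a synchronicity of 0.77 at the transition state.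

The charges address the polarity that the four-membered ring carries. On the carbon-carbon side the calculation gives a charge of 0.18 e on C8 at the transition state and a charge of -0.37 e on C7. On the oxygen side it gives a charge of -0.45 e on O5 and a charge of 0.25 e on C2.

The energies need a convention: unless something else is named, an energy here is an electronic energy at B3LYP-D3/TZVP in the gas phase, and a barrier is counted from the separate reactants, each as the data set optimised it on its own. The energies are the RGD1 data set's own, at B3LYP-D3/TZVP; the set assigned the saddle point to this reaction with a trained classifier and reports no path followed from it at a DFT level; bond orders and charges are ours, at B3LYP-D3(BJ)/def2-SVP on the data set's geometries. What is and is not shown about the assignment of the saddle point is contained in that statement. The calculation gives a barrier of 51.6 kcal/mol in electronic energy at B3LYP-D3/TZVP in the gas phase (above the separate reactants, each as the data set optimised it on its own). For the balance of the two sides it gives a reaction energy of -19.5 kcal/mol in electronic energy at B3LYP-D3/TZVP in the gas phase (between the molecules of the two sides, each as the data set optimised it on its own). The back reaction faces a reverse barrier of 71.2 kcal/mol in electronic energy at B3LYP-D3/TZVP in the gas phase (above the product as the data set optimised it on its own).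

The verdicts can now be taken item by item. On the carbon-carbon distance, the blind forecast of 2.05 Å for C8-C7 at the transition state came out 0.32 Å too long. On the oxygen-carbon distance, the forecast of 2.25 Å for O5-C2 came out 0.19 Å too long. On the position of the saddle point, the blind forecast that the transition state would be central holds: the saddle point is central. On the height, the blind forecast of 38.0 kcal/mol for the barrier in electronic energy at B3LYP-D3/TZVP in the gas phase (above the separate reactants, each as the data set optimised it on its own) came out 13.6 kcal/mol too low.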